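`CC(=O)[C:2]([C:5](C)=[CH2:8])=[N+:9]=[N-:4]`

On one carbon, C2, the drawing puts both an acetyl group and the diazo unit, and next to C2 stands C5, which carries a methyl group and a double bond to the methylene end C8: `CC(=O)[C:2]([C:5](C)=[CH2:8])=[N+:9]=[N-:4]>>CC(=O)[C:2]1=[C:5](C)[CH2:8][N:4]=[N:9]1`. The step drawn here, read from left to right, is a 1,5-electrocyclisation of a vinyldiazo compound to a 3H-pyrazole. The reactant `[CH2:8]=[C:5](C)[C:2](=[N+:9]=[N-:4])C(C)=O` is an open chain, and the reacting atoms run along it as N4, N9, C2, C5, C8. N4 is the terminal nitrogen of the diazo unit and carries the formal negative charge. N9, the inner nitrogen, carries the formal positive charge and is bonded to C2. C2 bears no hydrogen: its three neighbours are N9, C5 and the carbonyl carbon of the acetyl group. C5 bears no hydrogen either: its neighbours are C2, C8 and the carbon of the methyl group. C8 carries two hydrogens and stands at the open end of the carbon chain. The two ends of the chain, C8 and N4, are the atoms that meet. C8-N4 forms, and it is the one new bond in the drawing; nothing leaves the molecule, and reactant and product are isomers. In the same step C8-C5 and C2-N9 drop to single bonds and C5-C2 rises to a double bond. N9-N4 is drawn as a double bond on both sides of the arrow. The product `CC(=O)[C:2]1=[C:5](C)[CH2:8][N:4]=[N:9]1` holds a new five-membered ring, made of C2, C5, C8, N4 and N9; C8 is now a ring methylene bonded to N4, C2 keeps the acetyl group, C5 keeps the methyl group, and the formal charges of the diazo unit are gone. Barriers from the reactant at its lowest located minimum, in electronic energy, in the gas phase, on geometries optimised at B3LYP-D3(BJ)/def2-SVP. This step's barrier reads 25.2 kcal/mol at B3LYP-D3(BJ)/def2-SVP and 25.9 kcal/mol at ωB97M-V/def2-TZVP, a move by +0.7 kcal/mol. Over 57 steps of the class, computed alike, that change has a median of +0.6 kcal/mol; its middle eight tenths run from -0.5 kcal/mol to +1.1 kcal/mol: this step lies inside that span. In eight of ten or more of these steps the class's median, added to the barrier at B3LYP-D3(BJ)/def2-SVP, gave the barrier at ωB97M-V/def2-TZVP to within 1.1 kcal/mol: on a next step of the class computed alike allow for that much. For this step too the sum came within the allowance: 25.8 kcal/mol, 0.1 kcal/mol from its barrier at ωB97M-V/def2-TZVP; with nothing added the two barriers lie 0.7 kcal/mol apart; this step is one of the 57 steps counted.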